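What the forecaster could see was the drawing of the reaction, the bonds that change, the level and the medium; the numbers of the calculation stayed closed to it. The reaction as drawn is `C=C(C)N[C:4](O)=[O:6].[H][H]>>C=C(C)N[CH:4](O)[OH:6]`. Partner A is `[H][H]`, which bears Ha and Hb, and partner B is `C=C(C)N[C:4](=[O:6])O`, which bears C4 and O6. In partner B, C4 is bonded to a nitrogen, to a hydroxyl oxygen and, by a double bond, to O6. The nitrogen also bears a carbon that carries a methyl group and a methylene end. Two bonds form, C4-Ha and O6-Hb; Hb-Ha breaks, and C4-O6 drops to a single bond. At the transition state the reacting atoms C4, O6, Hb and Ha form a ring of four atoms. In the product, C4 has four single bonds: to the nitrogen, to the hydroxyl oxygen, to O6 and to Ha.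

The forecaster reasoned that a direct addition of dihydrogen to a polar double bond should be very difficult without a catalyst. It reasoned that the nonpolar molecule would have to split heterolytically in a four-membered arrangement with poor orbital overlap. The forecaster judged that the substituents would make matters worse. The forecaster argued that lone-pair donation from the nitrogen and the hydroxyl oxygen would stabilise the double bond at C4. Saturating C4 would destroy that stabilisation, and the driving force should be weak. The forecaster concluded that a weakly driven and intrinsically difficult step should have its transition state shifted toward the product side. It expected a barrier somewhat above that of a simple aldehyde hydrogenation. The forecaster expected a late structure with Hb-Ha substantially broken and with the forming bonds well developed, C4-Ha among them.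

The separated molecules come with their frontier orbitals. Partner B offers the HOMO of partner B at -6.2 eV at B3LYP-D3(BJ)/def2-SVP and the LUMO of partner B at 0.1 eV at B3LYP-D3(BJ)/def2-SVP. Partner A offers the HOMO of partner A at -11.6 eV at B3LYP-D3(BJ)/def2-SVP and the LUMO of partner A at 1.9 eV at B3LYP-D3(BJ)/def2-SVP. The gap from the HOMO of partner A to the LUMO of partner B at B3LYP-D3(BJ)/def2-SVP, 11.7 eV, is larger than the gap from the HOMO of partner B to the LUMO of partner A at B3LYP-D3(BJ)/def2-SVP, 8.1 eV.

The height of the step is the next question. For this, energies are given in electronic energy at ωB97M-V/def2-TZVP//B3LYP-D3(BJ)/def2-SVP in the gas phase, unless something else is named, and a barrier is counted from the separated molecules. The barrier in electronic energy above the separated molecules in the gas phase, always with the saddle point and the minima on both sides as optimised at B3LYP-D3(BJ)/def2-SVP, comes to 68.7 kcal/mol at B3LYP-D3(BJ)/def2-SVP, 73.2 kcal/mol at M06-2X/def2-TZVP and 71.2 kcal/mol at ωB97M-V/def2-TZVP. The blind forecast of 84.0 kcal/mol for the barrier in electronic energy above the separated molecules at ωB97M-V/def2-TZVP//B3LYP-D3(BJ)/def2-SVP in the gas phase was 12.8 kcal/mol too high.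

The geometry of the saddle point comes next. Dihydrogen enters with an Hb-Ha distance of 0.76 Å at the reactant end of the path; then comes an Hb-Ha distance of 1.22 Å at the transition state. The forecast of 1.10 Å for Hb-Ha was 0.12 Å too short. The forming bond on carbon is described by a C4-Ha distance of 1.11 Å at the product end of the path and a C4-Ha distance of 1.85 Å at the transition state. The forecast of 1.45 Å for C4-Ha was 0.40 Å too short. The forming bond on oxygen pairs an O6-Hb distance of 1.13 Å with an O6-Hb distance of 0.97 Å at the product end of the path.

Distances are one measure of the bonds, and electron counts are another. Here, by bond order is meant the Wiberg bond order in the IAO basis, by charge the IAO charge, at B3LYP-D3(BJ)/def2-SVP. The optimised structure carries Hb-Ha with a bond order of 0.30 at the transition state, O6-Hb with a bond order of 0.46 and C4-Ha with a bond order of 0.22. The link between the two carbonyl atoms appears as C4-O6 with a bond order of 1.13. One atom of dihydrogen shows Ha with a charge of -0.02 e at the reactant end of the path and then Ha with a charge of -0.41 e at the transition state. The other shows Hb with a charge of 0.02 e at the reactant end of the path and then Hb with a charge of 0.28 e at the transition state. On the carbonyl, the carbon shows C4 with a charge of 0.58 e at the reactant end of the path and then C4 with a charge of 0.61 e at the transition state. Its oxygen shows O6 with a charge of -0.52 e at the reactant end of the path and then O6 with a charge of -0.58 e at the transition state.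

What remains is the position of the saddle point on the path. Hb-Ha has covered 69% of the way to its product bond order. O6-Hb has covered 53% of the way to its product bond order. C4-Ha has covered 25% of the way to its product bond order. Along the path the bonds change in one stage, with a synchronicity of 0.75 at the transition state. On average the three forming and breaking bonds stand at 49% of their change in bond order at the transition state. The blind forecast that the transition state would be late does not hold: this is a central transition state.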